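Start with what sits where in `CC[CH:8]=[C:2]=O.CC(C)C=[C:7]=[O:9]>>CC[C@@H:8]1[C:2](=O)[O:9]/[C:7]1=C/C(C)C`. The left partner is a ketene whose terminal carbon C8 carries an ethyl group and one hydrogen. Its central carbon C2 is double-bonded to C8 on one side and to an unlabelled oxygen on the other, and it carries no other group. The right partner is also a ketene. Its central carbon C7 is double-bonded to the oxygen O9 on one side and, on the other, to an unlabelled carbon that bears one hydrogen and an isopropyl group. So the ethyl group stands directly on a reacting carbon, while the isopropyl group stands one atom away from C7.

Now the connections. C8-C7 forms as a new bond and C2-O9 forms as a new bond, so a ring closes through C8, C2, O9 and C7. The product ring, as drawn, has four members: three carbons and one oxygen. C8-C2 drops to a single bond. C7-O9 drops to a single bond too, and O9 ends up as the ring oxygen, bonded to both C2 and C7.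

Note what stays. The oxygen on C2 remains a carbonyl oxygen outside the ring, so C2 and O9 make up an ester group within the ring. C7 keeps its double bond to the carbon bearing the isopropyl group, and that double bond now lies outside the ring. C8 keeps its ethyl group and its hydrogen and is drawn as a stereocentre in the product.

So, two ketenes, two new bonds, one ring. How high is the barrier for this step?

Each number in a solvent rests on single points at the gas-phase geometries, in electronic energy at B3LYP-D3(BJ)/def2-SVP, and is set against the gas phase; the barrier is counted from the complex of the two partners; up to 0.5 kcal/mol counts as about the same. The calculation finds a barrier of 24.4 kcal/mol in the gas phase. In the conductor-like model acetonitrile lowers the barrier by 7.1 kcal/mol and toluene lowers it by 3.7 kcal/mol. In SMD acetonitrile lowers the barrier by 7.0 kcal/mol and toluene lowers it by 2.9 kcal/mol. The two continuum models part most for toluene: SMD gives a barrier 0.8 kcal/mol higher than the conductor-like model. The charges are IAO charges. The labelled atoms are the carbons C8 and C2 of the ethyl-bearing ketene and the carbon C7 and oxygen O9 of the isopropyl-bearing ketene; C8-C7 and C2-O9 form, and C8-C2 and C7-O9 each drop to a single bond. At the transition state the labelled atoms bear about as much charge, signs aside, as at the reactant end of the path. Take 100 steps computed alike whose labelled atoms bear about as much charge, signs aside, at the transition state: acetonitrile in the conductor-like model lowers the barrier in 51 of them, leaves it about the same in 33 and raises it in 16; this step is among the 51 with the lower barrier; in SMD acetonitrile lowers this step's barrier.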